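Which groups sit on the reacting atoms? In `COC(=O)[c:1]1[n:11][n:5][cH:10][n:8][n:2]1`, C1 carries the ester group and C10, across the ring from it, carries a hydrogen. In `C[C:4]#[C:3]C(F)(F)F`, the two carbons of the triple bond carry different groups: C3 has the trifluoromethyl group and C4 has a methyl group.

What is each molecule? The first partner is a six-membered ring of two carbons and four nitrogens. The second is an open chain of four carbons with the triple bond at its centre. The product side holds one molecule, `COC(=O)[C@]12N=N[C@H](N=N1)C(C)=C2C(F)(F)F`, and the labelled step is `COC(=O)[c:1]1[n:11][n:5][cH:10][n:8][n:2]1.C[C:4]#[C:3]C(F)(F)F>>COC(=O)[C@:1]12[N:11]=[N:5][C@H:10]([N:8]=[N:2]1)[C:4](C)=[C:3]2C(F)(F)F`.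

The step drawn here, read from left to right, is a Diels-Alder reaction of an azine with an alkyne.

Which bonds are new? Two bonds form, C1-C3 and C10-C4. C1-C3 joins the carbon with the ester group to the carbon with the trifluoromethyl group, and C10-C4 joins the ring carbon that carries a hydrogen to the carbon with the methyl group. As drawn, no bond between two labelled atoms is gone.

What becomes of the bonds between these atoms? C3-C4 drops from a triple to a double bond. C1-N2, C1-N11, N5-C10 and N8-C10 each drop to a single bond. N2-N8 and N11-N5 each rise to a double bond.

What shape does the product have? It is a bicycle with C1 and C10 as its bridgeheads, linked by three bridges of two atoms each, and each bridgehead has four single bonds.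

Throughout this class two molecules become one; energies, geometries and harmonic frequencies alike come from B3LYP-D3(BJ)/def2-SVP, gas phase; a reaction energy here is the product side's energy less the reactant side's, taken between the separate, relaxed molecules of the two sides; for the free energies every species is an ideal gas at 1 atm and 298.15 K; the entropy term is minus the temperature times the change of entropy, product side less reactant side, a plus sign for entropy lost. This step has an electronic reaction energy of -41.5 kcal/mol; in free energy it stands at -23.7 kcal/mol: a correction of +17.8 kcal/mol. Two molecules end as one, so free motion has turned into vibration: the entropy term alone comes to +16.0 kcal/mol; the remaining +1.8 kcal/mol of the correction comes from zero-point energy and thermal enthalpy. For the 30,148 computed steps of whatever class in which two molecules become one, the largest with 28 non-hydrogen atoms, +18.1 kcal/mol is the median correction, and from +16.0 kcal/mol to +19.8 kcal/mol lie four in five; for a similar step of a class not counted here the rule by the count of molecules says: add 18.1 kcal/mol to its electronic reaction energy; margin 2.1 kcal/mol. That margin comes from the classes counted, most of them cycloadditions, and does not hold for every class: many steps that join two molecules add only about 15 kcal/mol. Taken by itself, this class has 182 counted steps with a median correction of +17.7 kcal/mol, and +15.7 kcal/mol to +19.3 kcal/mol holds four in five; this step's own correction lies inside that range. Knowing the class sharpens the estimate: add 17.7 kcal/mol to the electronic reaction energy of a further step to reach the one in free energy, margin 2.0 kcal/mol (that range's widest reach from the median: at least four in five of the counted corrections are inside that margin); it is the correction's spread that the margin measures: how accurate the reaction energy is at this level is another matter. For this step the count of molecules alone leads to -23.4 kcal/mol, the calculation to -23.7 kcal/mol: a gap of 0.3 kcal/mol, inside the count's margin of 2.1 kcal/mol. By the class's rule the estimate is -41.5 kcal/mol plus 17.7 kcal/mol, or -23.8 kcal/mol: a gap of 0.1 kcal/mol to the computed -23.7 kcal/mol, inside that rule's margin of 2.0 kcal/mol; of the two the class's rule lands nearer.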